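The ring of atoms in which the bonds change has five members at the saddle point of this step: `Br[C:1]#[N+:4][O-:8].COC(=O)[C:3](CO)=[CH2:6]>>COC(=O)[C@:3]1(CO)[O:8][N:4]=[C:1](Br)[CH2:6]1`. Three of the five come from `[O-:8][N+:4]#[C:1]Br`, the chain C1, N4, O8. The other two come from `[CH2:6]=[C:3](CO)C(=O)OC`, the alkene carbons C3 and C6.

What does the first partner bring? C1 bears the bromine and is triply bonded to N4 as drawn. N4 carries a formal positive charge. O8 is joined to N4 by a single bond and carries a formal negative charge. The two ends of the chain are therefore C1 and O8.

What does the second partner bring? C6 is a methylene end, doubly bonded to C3. C3 has no hydrogen and carries two groups, the methyl ester and the hydroxymethyl group. The two ends of this double bond thus differ as drawn.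

Which end meets which? In the drawn product C1 is bonded to C6, and O8 is bonded to C3. The carbon end of the chain meets the methylene end, and the oxygen end meets the carbon that bears both groups.

What must happen to the bonds? Two new bonds form, C1-C6 and O8-C3. C1-N4 drops to a double bond, and C6-C3 drops to a single bond. The bromine stays on C1, and the ester and the hydroxymethyl group are drawn unchanged on both sides.

What stands at the end? The product is `COC(=O)[C@@:3]1(CO)[CH2:6][C:1](Br)=[N:4][O:8]1`, a neutral molecule with no formal charges left on N4 and O8. N4 is doubly bonded to C1 and singly bonded to O8. C6 is now a methylene group between C1 and C3. C3 carries four different groups: O8, C6, the ester and the hydroxymethyl group.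

How high is the barrier on the way to this product?

Each number in a solvent rests on single points at the gas-phase geometries, in electronic energy at B3LYP-D3(BJ)/def2-SVP, and is set against the gas phase; the barrier is counted from the complex of the two partners; up to 0.5 kcal/mol counts as about the same. For this ring closure the calculation finds a barrier of 9.0 kcal/mol in the gas phase.

The conductor-like model raises the barrier by 0.9 kcal/mol in acetonitrile and raises it by 0.5 kcal/mol in toluene: the second counts as about the same as in the gas phase. SMD raises the barrier by 0.3 kcal/mol in acetonitrile and raises it by 0.2 kcal/mol in toluene: both count as about the same as in the gas phase. For acetonitrile SMD leaves the barrier 0.6 kcal/mol below the conductor-like model's, the larger of the two gaps between the models.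

The charges are IAO charges. The labelled atoms are, as drawn, C1, N4 and O8 of the chain and C3 and C6 of the alkene; at them the bonds C1-C6 and O8-C3 form, C1-N4 drops to a double bond and C6-C3 drops to a single bond. At the transition state the labelled atoms bear 0.20 e less charge, signs aside, than at the reactant end of the path. Take 100 steps computed alike whose labelled atoms bear over 0.10 e less charge, signs aside, at the transition state: acetonitrile in the conductor-like model lowers the barrier in 30 of them, leaves it about the same in 35 and raises it in 35; this step is among the 35 with the higher barrier; in SMD acetonitrile leaves this step's barrier about the same.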